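Look at the groups on and next to the reacting atoms in `O=c1o[cH:5][cH:4][cH:2][cH:1]1.O=C1C[C:6](=[CH2:7])C(=O)O1>>O=C1C[C@@:6]2(C(=O)O1)[C@H:5]1OC(=O)[C@H:1]([CH:2]=[CH:4]1)[CH2:7]2`. The step drawn here, read from left to right, is a Diels-Alder reaction of a 2-pyrone with an alkene. What do you find on the pyrone, `O=c1[cH:1][cH:2][cH:4][cH:5]o1`? It is a six-membered ring of five carbons and one oxygen. C5 carries a hydrogen and is bonded directly to the ring oxygen. C1 also carries a hydrogen, and its neighbour is the lactone carbonyl carbon. C2 and C4 link these two atoms, each with one hydrogen of its own. And the alkene, `[CH2:7]=[C:6]1CC(=O)OC1=O`? C7 is a terminal methylene carbon with two hydrogens, double-bonded to C6. C6 bears no hydrogen and belongs to a five-membered cyclic anhydride: one ring neighbour is a carbonyl carbon, the other a methylene carbon.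

Which bonds are new on the product side? You get two: C1-C7 forms, and C5-C6 forms. Which double bonds are gone? C1-C2 drops to a single bond, C4-C5 drops to a single bond, and C7-C6 drops to a single bond. C2-C4 rises to a double bond.

What have you got at the end? The product is `O=C1C[C@@:6]2([CH2:7][C@H:1]3[CH:2]=[CH:4][C@@H:5]2OC3=O)C(=O)O1`, a bridged bicyclic lactone. Its new six-membered carbon ring runs through C1, C2, C4, C5, C6 and C7. C1 and C5 are the bridgeheads, joined by a lactone bridge of one carbonyl carbon and one oxygen. C7 is now a methylene link between C1 and C6, and C6 is the spiro atom shared with the anhydride ring.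

Both levels are run on one set of geometries, from B3LYP-D3(BJ)/def2-SVP; all energies are electronic energies in the gas phase; reaction energies are differences between the separate, relaxed molecules of the two sides. The reaction energy of this step is -23.4 kcal/mol at B3LYP-D3(BJ)/def2-SVP, -16.4 kcal/mol at B3LYP-D3(BJ)/def2-TZVP, a shift of +7.0 kcal/mol. In this class, with 317 steps counted, the median shift is +7.0 kcal/mol, with eight of ten between +6.2 kcal/mol and +8.4 kcal/mol; this step, one of those counted, lies inside that span. For a further step in this class, add 7.0 kcal/mol to its reaction energy at B3LYP-D3(BJ)/def2-SVP to estimate the one at B3LYP-D3(BJ)/def2-TZVP, usually to within 1.4 kcal/mol (how far that span reaches from its median); what the margin covers is the shift's spread among the counted steps, not the error of either level. Worked on this step, -23.4 kcal/mol plus 7.0 kcal/mol makes -16.4 kcal/mol: the value at B3LYP-D3(BJ)/def2-TZVP, to the tenth.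

How often such an estimate holds was counted on some computed cases of the class; for further cases it may hold less often.

This step's reaction energy is better taken from ωB97M-V/def2-TZVP, which on the same geometries gives -28.5 kcal/mol.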